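Three bonds are at stake in `O=[N+]([O-])c1ccc(C[C:8]#[CH:9])cc1.C[B:2](Cl)[Cl:3]>>C[B:2](Cl)/[CH:9]=[C:8](/Cc1ccc([N+](=O)[O-])cc1)[Cl:3]`: C9-B2 forms, C8-Cl3 forms, and B2-Cl3 breaks. C9 is the end carbon of the alkyne, the one carrying the hydrogen. C8 is the inner alkyne carbon, tied through a methylene to the nitrophenyl ring. Boron keeps its methyl group and its other chlorine. The step drawn here, read from left to right, is a haloboration of an alkyne, boron and the halogen adding to one side over four centres.

Anyone planning this step wants one number for the barrier, yet a single saddle point can be quoted in several ways. Which kind of energy is being quoted, and from which starting point is it counted? How far apart do those choices put the figures?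

Start with a common yardstick: unless something else is named, an energy here is an electronic energy at ωB97M-V/def2-TZVP on geometries from B3LYP-D3(BJ)/def2-SVP in the gas phase and a barrier is counted from the separated molecules. The step then has a 15.0 kcal/mol barrier at ωB97M-V/def2-TZVP//B3LYP-D3(BJ)/def2-SVP in the gas phase, in electronic energy, above the separated molecules. Now take the kinds of energy one at a time. Zero-point energy comes in with a 15.6 kcal/mol barrier at ωB97M-V/def2-TZVP//B3LYP-D3(BJ)/def2-SVP in the gas phase, in electronic energy with zero-point energy, above the separated molecules. The enthalpy of activation is the heat that the reactants must take up, at constant pressure, to reach the saddle point. For this step the calculation has a 15.0 kcal/mol barrier at ωB97M-V/def2-TZVP//B3LYP-D3(BJ)/def2-SVP in the gas phase, in enthalpy, above the separated molecules. Free energy comes next, with a 28.9 kcal/mol barrier at ωB97M-V/def2-TZVP//B3LYP-D3(BJ)/def2-SVP in the gas phase, in free energy (harmonic, 1 atm), above the separated molecules. Handling the low modes another way gives a 29.8 kcal/mol barrier at ωB97M-V/def2-TZVP//B3LYP-D3(BJ)/def2-SVP in the gas phase, in free energy (low modes after Grimme, 1 atm), above the separated molecules. The standard state is the last item. With the other standard state, the harmonic treatment gives a 27.0 kcal/mol barrier at ωB97M-V/def2-TZVP//B3LYP-D3(BJ)/def2-SVP in the gas phase, in free energy (harmonic, 1 M), above the separated molecules. The low-mode treatment then gives a 27.9 kcal/mol barrier at ωB97M-V/def2-TZVP//B3LYP-D3(BJ)/def2-SVP in the gas phase, in free energy (low modes after Grimme, 1 M), above the separated molecules.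

The zero is a choice too. The two partners form a complex, and the count can start there. How far apart do the two zeros lie? Counted from the complex of the two partners the barrier in electronic energy at B3LYP-D3(BJ)/def2-SVP in the gas phase is 7.8 kcal/mol higher than counted from the separated molecules. Keep basis-set superposition in mind: with a double-zeta basis, partners that sit close use each other's basis functions, so the complex and the saddle point both come out a few kcal/mol too low relative to the separated molecules. Now back to the barriers, this time with the complex as the zero. The step has a 20.7 kcal/mol barrier at ωB97M-V/def2-TZVP//B3LYP-D3(BJ)/def2-SVP in the gas phase, in electronic energy, above the complex of the two partners. Zero-point energy gives a 20.5 kcal/mol barrier at ωB97M-V/def2-TZVP//B3LYP-D3(BJ)/def2-SVP in the gas phase, in electronic energy with zero-point energy, above the complex of the two partners. Enthalpy gives a 19.4 kcal/mol barrier at ωB97M-V/def2-TZVP//B3LYP-D3(BJ)/def2-SVP in the gas phase, in enthalpy, above the complex of the two partners. Free energy gives a 22.7 kcal/mol barrier at ωB97M-V/def2-TZVP//B3LYP-D3(BJ)/def2-SVP in the gas phase, in free energy (harmonic, 1 atm), above the complex of the two partners.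

Where does the step lead, once the new bonds are in place? The path ends with a -12.0 kcal/mol reaction energy at ωB97M-V/def2-TZVP//B3LYP-D3(BJ)/def2-SVP in the gas phase, in electronic energy, between the minima at the two ends of the path. The calculation also has a -13.8 kcal/mol reaction energy at B3LYP-D3(BJ)/def2-SVP in the gas phase, in electronic energy, between the minima at the two ends of the path.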